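In `CC(=O)O[c:1]1nc[cH:3][n:4][n:2]1.COB(OC)[C:6]#[CH:9]>>COB(OC)[c:6]1[c:1](OC(C)=O)nc[cH:3][cH:9]1.[N:4]#[N:2]` the bonds to make are C1-C6 and C3-C9, and the bonds to break are C1-N2 and N4-C3. As drawn, from left to right, this step is a Diels-Alder reaction of a triazine or pyridazine with an alkyne in which dinitrogen leaves in the same kinetic step. From the saddle point the path followed at this level leads down to the aromatic ring and dinitrogen and passes the bicyclic adduct's geometry without stopping at a minimum. The molecule on the left is a triazine with an acetoxy group. Its ring has six atoms: three nitrogens and three carbons. C1 stands between N2 and the third ring nitrogen, which has no label, and it bears the acetoxy group through an oxygen atom. That oxygen is joined to a carbonyl carbon, which carries a methyl group. N2 is bonded to N4, and each of these two is a bare ring nitrogen with no group on it. C3 bears a hydrogen, and its other ring neighbour is the one unlabelled ring carbon, which bears a hydrogen too. The partner is an alkyne with a triple bond between C6 and C9. C9 bears a hydrogen. C6 bears a boron atom, and that boron carries two methoxy groups. Two molecules stand on the product side. One is a pyridine. Its ring has six atoms: five carbons and one nitrogen. C1 and C6 are neighbours in that ring, with the acetoxy group on C1 and the boron with its two methoxy groups on C6. C9 stands between C6 and C3, and each of C9 and C3 bears a hydrogen. The other product is dinitrogen, with N2 and N4 joined by a triple bond. Both levels are run on one set of geometries, from B3LYP-D3(BJ)/def2-SVP; electronic energies in the gas phase are used throughout; by reaction energy is meant the difference between the separate, relaxed molecules of the two sides. The reaction energy of this step is -91.2 kcal/mol at B3LYP/def2-SVP, -97.5 kcal/mol at B3LYP-D3(BJ)/def2-SVP: a shift of -6.3 kcal/mol. For this class (296 counted steps), the median shift is -4.1 kcal/mol and eight of ten fall between -5.8 kcal/mol and -3.1 kcal/mol; this step is among those counted and lies under that span. For a further step in this class, the reaction energy at B3LYP-D3(BJ)/def2-SVP is estimated as the one at B3LYP/def2-SVP less 4.1 kcal/mol, give or take 1.7 kcal/mol (how far that span reaches from its median); that margin is on the change of level alone. This step by the rule: -91.2 kcal/mol less 4.1 kcal/mol comes to -95.3 kcal/mol; the calculation at B3LYP-D3(BJ)/def2-SVP has -97.5 kcal/mol, a gap of 2.2 kcal/mol, outside the margin; without the median shift the two values lie 6.3 kcal/mol apart.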